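The reaction `C/[N+:8]([O-:1])=[N:9]/C(F)(F)F.[CH2:5]=[CH2:3]>>C[N:8]1[O:1][CH2:3][CH2:5][N:9]1C(F)(F)F` carries its substituents on the two nitrogens: a methyl group on N8 and a trifluoromethyl group on N9. N8 also bears O1, and as drawn N8 has a formal positive charge and O1 a formal negative one. N8 and N9 are joined by a double bond, so O1, N8 and N9 make a chain of three atoms with O1 and N9 at its ends. The other partner, ethene `[CH2:5]=[CH2:3]`, carries no substituent: C3 and C5 are two methylene ends joined by a double bond, each with two hydrogens. The two carbons are alike as drawn, so the labels C3 and C5 mark nothing but which carbon ends up bonded to which of O1 and N9.

In the product `C[N:8]1[O:1][CH2:3][CH2:5][N:9]1C(F)(F)F`, O1 is bonded to C3 and N9 is bonded to C5. The two ends of the chain have thus taken up the two ends of ethene, and a five-membered ring closes that runs O1, C3, C5, N9, N8 and back to O1. The product bears no formal charge, and N8-O1 is drawn as a single bond on both sides of the arrow. The nitrogen-nitrogen double bond and the carbon-carbon double bond of ethene are both single in the product. N8 gains no new bond to carbon or oxygen, so the methyl group stands on the middle atom of the chain, while the trifluoromethyl group stands on N9, the atom that takes up C5. The methyl group and the trifluoromethyl group end up on neighbouring ring atoms, and the two methylene groups are bonded to each other between O1 and N9. At the transition state the reacting atoms form a ring of five atoms. How high is the barrier of this step?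

No structure was relaxed in a solvent: each number there rests on single points at the gas-phase geometries and is set against the gas phase; energies are electronic, at B3LYP-D3(BJ)/def2-SVP, the barrier counted from the complex of the two partners; 0.5 kcal/mol or less counts as about the same. The calculation finds a barrier of 21.5 kcal/mol in the gas phase. In acetonitrile the conductor-like model raises the barrier by 0.5 kcal/mol and SMD lowers it by 0.1 kcal/mol: both count as about the same as in the gas phase. In toluene the conductor-like model raises the barrier by 0.3 kcal/mol and SMD lowers it by 0.3 kcal/mol: both count as about the same as in the gas phase. In the conductor-like model the barrier comes out about the same in acetonitrile and in toluene: 0.2 kcal/mol apart. By charge is meant the IAO charge. The labelled atoms are O1, N8 and N9 of the chain and C3 and C5 of ethene; at them N9-C5 and O1-C3 form, N9-N8 drops to a single bond and C5-C3 drops to a single bond. Signs aside, the labelled atoms bear 0.34 e less charge at the transition state than at the reactant end of the path. In every 100 steps computed alike whose labelled atoms bear over 0.10 e less charge, signs aside, at the transition state, acetonitrile in the conductor-like model lowers the barrier in 31, raises it in 33 and leaves it about the same in 36: this step belongs to the 36 with about the same barrier; in SMD acetonitrile leaves this step's barrier about the same.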